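`CC(C)/[CH:9]=[S+:4]/[O-:3].C/[CH:8]=[CH:2]/C>>CC(C)[C@@H:9]1[S:4][O:3][C@H:2](C)[C@H:8]1C`

`CC(C)/[CH:9]=[S+:4]/[O-:3].C/[CH:2]=[CH:8]/C=O>>CC(C)[C@@H:9]1[S:4][O:3][C@H:2](C)[C@H:8]1C=O`

The two reactions shown share their class: either one, taken from left to right as drawn, is a 1,3-dipolar cycloaddition of a sulfine (a thiocarbonyl oxide) to an alkene.

The methyl member and the formyl member start from the same sulfine, `CC(C)/[CH:9]=[S+:4]/[O-:3]`: an isopropyl group on C9, C9 double-bonded to S4, and S4 carrying O3, with a plus charge drawn on S4 and a minus charge on O3. In each member, the alkene has its double bond between C8 and C2 and a methyl group on C2. The left-hand side of each reaction is these two separate molecules. The right-hand side is one molecule, a five-membered ring running C9, S4, O3, C2, C8 and back to C9, with both drawn charges gone. Two new bonds appear on the right: C9-C8 forms, joining the sulfine carbon to one alkene carbon, and O3-C2 forms, joining the sulfine oxygen to the other. The C9-S4 double bond drops to a single bond, and the C8-C2 double bond drops to a single bond. The one group that is changed sits on C8: a methyl group in the methyl member, a formyl group in the formyl member. C8 is an atom whose bonds change, and the group stands directly on it on both sides, on the alkene at the left and on the ring at the right.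

The same structures, those optimised in the gas phase, are used in both media; two reaction energies within 1.0 kcal/mol of each other are too close to call; otherwise the more negative one is named as the lower; the four reaction energies are electronic energies, computed at B3LYP-D3(BJ)/def2-SVP; either member's reaction energy is a difference between the separate, relaxed molecules of the two sides: right-hand side less left-hand side. In the gas phase, -45.7 kcal/mol is computed as the reaction energy of the methyl member, -40.7 kcal/mol as that of the formyl member, so that the methyl member lies 5.0 kcal/mol lower. The methyl member's reaction energy in a conductor-like polarizable continuum model of toluene amounts to -44.1 kcal/mol, the formyl member's to -38.5 kcal/mol, so that the methyl member lies 5.6 kcal/mol lower. On paper, the formyl member's reaction forwards and the methyl member's backwards add up to an exchange, whose energy is the formyl member's reaction energy less the methyl member's. From the gas phase to the conductor-like model of toluene, +1.6 kcal/mol is the shift of the methyl member's reaction energy and +2.2 kcal/mol that of the formyl member's; the difference between the two changes by 0.6 kcal/mol, from +5.0 kcal/mol to +5.6 kcal/mol. The count for this class covers 480 pairs built from 376 reactions: a reaction energy shifts by 1.8 kcal/mol in the median, a difference by 0.3 kcal/mol (sizes only); eight in ten differences change by 0.5 kcal/mol at most; for the 374 pairs that can be ranked in the gas phase, the ranking in the conductor-like model of toluene is the same in 364, reversed in none and too close to call in 10; this pair is part of that count. For a pair of the class that was not counted, the difference in the conductor-like model of toluene can be put equal to the one in the gas phase, a rule that is off by 0.5 kcal/mol or less eight times out of ten; of the 374 ranked pairs the ranking survives in 364; for a single reaction energy the median shift is 1.8 kcal/mol, two times the difference's 0.3 kcal/mol or more; the 0.5 kcal/mol reflects how the differences scatter, not how accurate the continuum model is. For this pair the rule is off by 0.6 kcal/mol, a miss outside the 0.5 kcal/mol that covers eight pairs in ten; in the gas phase as in the conductor-like model of toluene, the lower reaction energy belongs to the methyl member.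

How often such an estimate holds was counted on some computed cases of the class; for further cases it may hold less often.

Oxidised sulfur needs a larger basis than def2-SVP. On the same geometries the more reliable ωB97M-V/def2-TZVP gives gas-phase reaction energies of -37.9 kcal/mol for the methyl member and -33.6 kcal/mol for the formyl member.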